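Start with what the drawings allow. The reactant is `C/[N:2]=[C:7](\O)N[O:4][CH:1]=O` and the product is `C[N:2]([CH:1]=O)[C@:7]1(O)N[O:4]1`. In the reactant the formyl carbon C1 hangs on O4, and O4 is bonded to a nitrogen that is itself bonded to C7. In the product C1 sits on N2, and O4 is joined to C7, so a three-membered ring of C7, its nitrogen neighbour and O4 has closed. Two bonds form, C1-N2 and C7-O4. One bond breaks, C1-O4. The drawn double bond C7-N2 drops to a single bond. Which other reactions change the same bonds, and what do their barriers tell about this one? That question has to wait until the case itself is laid out.

The reacting atoms C1, N2, C7 and O4 make a ring of four atoms at the transition state. How high does the path through such a ring go? Before a height means anything its convention must be fixed: what follows is electronic energy at ωB97M-V/def2-TZVP on geometries from B3LYP-D3(BJ)/def2-SVP in the gas phase wherever nothing else is named, with each barrier counted from the minimum at the reactant end of the path. For this formyl shift the computed result is a 45.1 kcal/mol barrier in electronic energy above the minimum at the reactant end of the path at ωB97M-V/def2-TZVP//B3LYP-D3(BJ)/def2-SVP in the gas phase. And where does the path end? The product end comes with a reaction energy of 7.2 kcal/mol in electronic energy between the minima at the two ends of the path at ωB97M-V/def2-TZVP//B3LYP-D3(BJ)/def2-SVP in the gas phase.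

Now the neighbours. What makes them one class, and how many were counted? The members of the class share this much: C1-N2 and C7-O4 form, C1-O4 breaks, and C7-N2 changes its bond order, from one reactant molecule, in the RGD1 data set, computed anew at B3LYP-D3(BJ)/def2-SVP. Nothing else is shared by rule. The numbers of the class are counted over 47 of the reactions of this class from the RGD1 data set that we have computed anew, each with a path of our own that joins its two ends. What does this set offer as an anchor? It has a median barrier of the class of 63.2 kcal/mol in electronic energy above the minimum at the reactant end of the path. How wide is the spread on the upper side? There one finds a 90th-percentile barrier of the class of 82.3 kcal/mol. A median is a number of the counted set; it is not this reaction's barrier. What does the card say for this reaction when this reaction is withheld from it? Here the class card's estimate of 64.5 kcal/mol for the barrier in electronic energy above the minimum at the reactant end of the path at ωB97M-V/def2-TZVP//B3LYP-D3(BJ)/def2-SVP in the gas phase, made without this reaction, came out 19.4 kcal/mol too high. How good is such an estimate across the counted set? The test yields a mean absolute error of 12.3 kcal/mol for the card's own estimate of the barrier in electronic energy (the median of the other members), each member left out in turn.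

Do the lengths at the saddle point lend themselves to the same procedure? For the two forming bonds the set has a median C1-N2 length of 2.21 Å at the transition states of the class and a median C7-O4 length of 1.72 Å. At the short end of the distributions stand a 10th-percentile C1-N2 length of 1.50 Å and a 10th-percentile C7-O4 length of 1.59 Å. This reaction's own optimised saddle point has C1-N2 at 1.51 Å and C7-O4 at 1.98 Å and C1-O4 at 2.15 Å at the transition state. Bond by bond, then. For the bond from the formyl carbon to nitrogen, the class card's estimate of 2.21 Å for C1-N2 at the transition state, made without this reaction, came out 0.70 Å too long. For the bond that closes the small ring, the class card's estimate of 1.71 Å for C7-O4 at the transition state, made without this reaction, came out 0.27 Å too short. For the breaking bond, the class card's estimate of 2.18 Å for C1-O4 at the transition state, made without this reaction, came out 0.03 Å too long. Lengths of different bonds say nothing directly about progress, and a further measure is needed: by bond order is meant the Wiberg bond order in the IAO basis, at B3LYP-D3(BJ)/def2-SVP. Which of the two new bonds has come further? By that measure, at the transition state, C1-N2 is further along than C7-O4. And how does the breaking bond stand against the ring closure? In the same terms, C1-O4 is further along than C7-O4 at the transition state.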